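Which bonds have to be made and broken to turn the two molecules of `N#CC[N:3]=[N+:2]=[N-:6].CO/[CH:1]=[CH:8]\C>>CO[C@H:1]1[N:3](CC#N)[N:2]=[N:6][C@H:8]1C` into the ring on the right?

Two bonds have to be made, N3-C1 and N6-C8, and as drawn no pair of bonded atoms comes apart. The step drawn here, read from left to right, is a 1,3-dipolar cycloaddition of an azide to an alkene. On the left stands the azide `N#CC[N:3]=[N+:2]=[N-:6]`, a chain of three nitrogens, N3, N2 and N6, with a cyanomethyl group on N3. N2 carries the formal positive charge and N6 the formal negative one. Beside it stands the alkene `C/[CH:8]=[CH:1]\OC`, whose double bond joins C1 and C8. C1 bears a methoxy group and one hydrogen, and C8 bears a methyl group and one hydrogen. On the right stands a single molecule, `CO[C@@H:1]1[C@H:8](C)[N:6]=[N:2][N:3]1CC#N`, with a ring of five atoms: N3, N2, N6, C8 and C1. In that ring C1-C8 drops to a single bond, N3-N2 drops to a single bond, and a double bond joins N2 and N6. N3 has three single bonds, to N2, to C1 and to the methylene carbon of the cyanomethyl group. The product is drawn with no formal charges, and C1 and C8 are both drawn as stereocentres.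

All energies are electronic energies in the gas phase; both levels are run on one set of geometries, from B3LYP-D3(BJ)/def2-SVP; reaction energies are differences between the separate, relaxed molecules of the two sides. For this step the calculation gives a reaction energy of -33.5 kcal/mol at B3LYP-D3(BJ)/def2-SVP and of -37.2 kcal/mol at ωB97M-V/def2-TZVP: the reaction energy shifts by -3.7 kcal/mol. For this class (636 counted steps), the median shift is -2.8 kcal/mol, with eight of ten between -3.9 kcal/mol and -1.6 kcal/mol; this step is among those counted and lies inside that span. As to a further step of the class, its reaction energy at B3LYP-D3(BJ)/def2-SVP less 2.8 kcal/mol stands for the one at ωB97M-V/def2-TZVP, give or take 1.2 kcal/mol, that span's farthest reach from its median; that margin is on the change of level alone. This step by the rule: -33.5 kcal/mol less 2.8 kcal/mol comes to -36.3 kcal/mol; the value computed at ωB97M-V/def2-TZVP is -37.2 kcal/mol, a gap of 0.9 kcal/mol, inside the margin.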